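What can be read off the drawings before any number is asked for? The hydrogen member starts from `C1=NCCN1`, a five-membered ring, and its labelled step is `[N:6]1=[CH:3][NH:7][CH2:5][CH2:4]1>>[N:6](/[CH:3]=[NH+:7]\[CH2-:5])=[CH2:4]`. The methyl member starts from `CC1=NCCN1` and runs as `C[C:3]1=[N:6][CH2:4][CH2:5][NH:7]1>>C/[C:3]([N:6]=[CH2:4])=[NH+:7]/[CH2-:5]`. In both, C3 stands between the two nitrogens N6 and N7, and the two methylene carbons C4 and C5 close the ring on the other side. The bond C5-C4 breaks, and the ring opens to a chain. In the drawn product N7 bears a formal positive charge and C5 a formal negative one.

What is changed, and where? Only the group on C3: a hydrogen atom in one ring, a methyl group in the other. C3 itself is bonded to neither end of the breaking bond; it is joined to N6 and N7, and these in turn carry C4 and C5.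

What would one make of that from the structures alone? The forecaster reasoned that the positive charge of the open chain would be spread over the unit around C3. It thought that a methyl group there should feed electron density into the emerging cationic unit. The forecaster argued that this help should count for more at the transition state than in the closed ring. It therefore expected the methyl member to have the lower barrier.

An energy is now needed, and its convention has to be fixed: the level is ωB97M-V/def2-TZVP//B3LYP-D3(BJ)/def2-SVP in the gas phase and the energies are given in electronic energy, unless something else is named; a barrier is counted from the minimum at the reactant end of the path. On the order of the two barriers, the blind forecast that the methyl member would have the lower barrier does not hold: the barrier in electronic energy above the minimum at the reactant end of the path at ωB97M-V/def2-TZVP//B3LYP-D3(BJ)/def2-SVP in the gas phase for the hydrogen member, 59.7 kcal/mol, is lower than that for the methyl member, 61.8 kcal/mol. Between the two members, the barrier in electronic energy above the minimum at the reactant end of the path at ωB97M-V/def2-TZVP//B3LYP-D3(BJ)/def2-SVP in the gas phase of the methyl member lies 2.1 kcal/mol above that of the hydrogen member. The blind forecast of 2.0 kcal/mol for the gap by which the methyl member would lie below the other, both barriers taken in electronic energy above the minimum at the reactant end of the path at ωB97M-V/def2-TZVP//B3LYP-D3(BJ)/def2-SVP in the gas phase, came out 4.1 kcal/mol too large.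

How far apart are the two carbons at each saddle point? In the optimised structures, C5-C4 at the transition state of the hydrogen member, 2.61 Å, is shorter than that bond at the transition state of the methyl member, 2.67 Å. Where on the path does each saddle point stand? By the calculation, the transition state is late in both members. Where does the step end in energy? For the two open chains, the reaction energy in electronic energy between the minima at the two ends of the path at ωB97M-V/def2-TZVP//B3LYP-D3(BJ)/def2-SVP in the gas phase for the hydrogen member, 56.1 kcal/mol, is lower than that for the methyl member, 61.5 kcal/mol.

What do the barriers look like where the geometries themselves were optimised? The hydrogen member has a 50.4 kcal/mol barrier in electronic energy above the minimum at the reactant end of the path at B3LYP-D3(BJ)/def2-SVP in the gas phase for the hydrogen member. The methyl member has a 51.7 kcal/mol barrier in electronic energy above the minimum at the reactant end of the path at B3LYP-D3(BJ)/def2-SVP in the gas phase for the methyl member.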